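Question: how high is the barrier of the step below, and what does "the barrier" mean when one saddle point can be quoted as several numbers?

Answer: In `COc1ccc([C:10]2=[CH:9][C@@H:8]3[C:4](=O)[O:5][C@H:6]2[CH:11]=[CH:7]3)cc1>>O=[C:4]=[O:5].COc1ccc(-[c:10]2[cH:6][cH:11][cH:7][cH:8][cH:9]2)cc1`, C4 bears a carbonyl oxygen and stands between C8 and O5. O5 is bonded to C6, and C6 is bonded to C10, which bears the para-methoxyphenyl group. C8 and C6 are ring atoms of the carbocycle, and the C4 and O5 unit bridges them. The double bonds of that ring are drawn at C9-C10 and C7-C11. Two bonds break: C8-C4 and C6-O5. C4 and O5 leave as carbon dioxide, and the carbocycle is drawn on the right as a benzene ring carrying the para-methoxyphenyl group.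

The step drawn here, read from left to right, is a retro-Diels-Alder loss of carbon dioxide from the bicyclic adduct of a 2-pyrone and an alkyne.

The forecaster reasoned that two gains would act together: a very stable linear carbon dioxide and the stabilisation of a new aromatic ring. On that reasoning the electronic energy alone should already favour the products. The forecaster expected the new ring to be partly formed at the saddle point, and the stability of the departing molecule should ease the climb too. The aryl group on C10 with its methoxy substituent should extend conjugation into the new ring and ease the climb a little further.

Energies are given in electronic energy at ωB97M-V/def2-TZVP//B3LYP-D3(BJ)/def2-SVP in the gas phase, unless something else is named, and a barrier is counted from the reactant at its lowest located minimum. The plainest answer to the question is the bare electronic energy, and here the calculation arrives at a barrier in electronic energy above the reactant at its lowest located minimum at ωB97M-V/def2-TZVP//B3LYP-D3(BJ)/def2-SVP in the gas phase that comes to 19.9 kcal/mol. The blind forecast of 26.0 kcal/mol for the barrier in electronic energy above the reactant at its lowest located minimum at ωB97M-V/def2-TZVP//B3LYP-D3(BJ)/def2-SVP in the gas phase came out 6.1 kcal/mol too high.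

This is one number among several for the same saddle point. Zero-point energy is the vibrational energy a molecule keeps even in its lowest state. With that term included, the step has a barrier in electronic energy with zero-point energy above the reactant at its lowest located minimum at ωB97M-V/def2-TZVP//B3LYP-D3(BJ)/def2-SVP in the gas phase that comes to 18.1 kcal/mol. Enthalpy comes next, with a barrier in enthalpy above the reactant at its lowest located minimum at ωB97M-V/def2-TZVP//B3LYP-D3(BJ)/def2-SVP in the gas phase that comes to 18.3 kcal/mol. The free energy brings a barrier in free energy (harmonic, 1 atm) above the reactant at its lowest located minimum at ωB97M-V/def2-TZVP//B3LYP-D3(BJ)/def2-SVP in the gas phase that comes to 17.9 kcal/mol. The treatment of the low modes brings in a barrier in free energy (low modes after Grimme, 1 atm) above the reactant at its lowest located minimum at ωB97M-V/def2-TZVP//B3LYP-D3(BJ)/def2-SVP in the gas phase that comes to 17.9 kcal/mol. A change of standard state gives a barrier in free energy (harmonic, 1 M) above the reactant at its lowest located minimum at ωB97M-V/def2-TZVP//B3LYP-D3(BJ)/def2-SVP in the gas phase that comes to 17.9 kcal/mol, and both changes at once give a barrier in free energy (low modes after Grimme, 1 M) above the reactant at its lowest located minimum at ωB97M-V/def2-TZVP//B3LYP-D3(BJ)/def2-SVP in the gas phase that comes to 17.9 kcal/mol.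

That leaves the question of where the step leads. The path ends on a -53.1 kcal/mol reaction energy in electronic energy between the minima at the two ends of the path at B3LYP-D3(BJ)/def2-SVP in the gas phase. The step also has a -47.9 kcal/mol reaction energy in electronic energy between the minima at the two ends of the path at ωB97M-V/def2-TZVP//B3LYP-D3(BJ)/def2-SVP in the gas phase. The calculation reports a -43.4 kcal/mol reaction energy in electronic energy between the separate, relaxed molecules of the two sides at ωB97M-V/def2-TZVP//B3LYP-D3(BJ)/def2-SVP in the gas phase. The blind forecast of -46.0 kcal/mol for the reaction energy in electronic energy between the separate, relaxed molecules of the two sides at ωB97M-V/def2-TZVP//B3LYP-D3(BJ)/def2-SVP in the gas phase came out 2.6 kcal/mol too low.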